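Notes to self on one fork, so I can rebuild it from the drawings alone. Both paths start from the same pair of molecules, `CC/[CH:5]=[N+:2](\C)[CH2-:8]` and `COC(=O)C[C:1]#[CH:6]`. In the nitrogen-bearing molecule, C5 carries the ethyl group and is double-bonded to N2, N2 carries a methyl group and the formal positive charge, and C8 is a methylene end with the formal negative charge. In the ester molecule, C1 carries the side chain with the ester group, and C6 is the terminal carbon of the triple bond, with its hydrogen.

What both paths share: two carbon-carbon bonds form, each end of the nitrogen-bearing molecule takes one carbon of the triple bond, and a ring of five atoms closes, made of N2, C5, C8, C1 and C6. C5-N2 drops to a single bond in either product, and C1-C6 is drawn triple in the ester molecule and double in the ring. C5 is a drawn stereocentre in each product. The methyl group on N2 and the ester side chain stay attached as they were.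

Only the pairing differs. The substituted carbon at substituted carbon path joins the two carbons that carry groups, C5 with C1, and the two bare ends, C8 with C6: `CC/[CH:5]=[N+:2](\C)[CH2-:8].COC(=O)C[C:1]#[CH:6]>>CC[C@H:5]1[N:2](C)[CH2:8][CH:6]=[C:1]1CC(=O)OC`. Its product is `CC[C@@H:5]1[C:1](CC(=O)OC)=[CH:6][CH2:8][N:2]1C`, where C5 and C1 are ring neighbours. The substituted carbon at unsubstituted carbon path crosses the pairing, C5 with C6 and C8 with C1: `CC/[CH:5]=[N+:2](\C)[CH2-:8].COC(=O)C[C:1]#[CH:6]>>CC[C@@H:5]1[N:2](C)[CH2:8][C:1](CC(=O)OC)=[CH:6]1`. Its product is `CC[C@H:5]1[CH:6]=[C:1](CC(=O)OC)[CH2:8][N:2]1C`, where C6 stands between C5 and C1.

Open questions for later me. How far has each new bond come at each transition state? Does either path have one new bond ahead of its partner? How high is each barrier, and how far apart do the two lie? What do the two products come to in energy? And does the difference in pairing show up in the charges on the four carbons that bond?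

A note on conventions before the geometry: the charges are IAO charges and the bond orders are of Wiberg's kind, in the IAO basis, at B3LYP-D3(BJ)/def2-SVP. In both transition states the reacting atoms form a ring of five atoms, and the transition state is early in both paths.

Start with the pairing of C5 and C1, whose saddle point shows 2.60 Å for C5-C1 and 2.52 Å for C8-C6 at the transition state of the substituted carbon at substituted carbon path. How do those two bonds compare in progress? At the transition state of the substituted carbon at substituted carbon path, C8-C6 and C5-C1 are about equally far along.

Now the crossed pairing, with 2.51 Å for C5-C6 and 2.59 Å for C8-C1 at the transition state of the substituted carbon at unsubstituted carbon path. Same question there: C5-C6 and C8-C1 are about equally far along at the transition state of the substituted carbon at unsubstituted carbon path.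

Energies next, and one convention covers them: unless the sentence names something else, read every energy as electronic energy at ωB97M-V/def2-TZVP on geometries from B3LYP-D3(BJ)/def2-SVP in the gas phase and every barrier as measured from the separated molecules. Setting the two paths side by side, the barrier in electronic energy above the separated molecules at ωB97M-V/def2-TZVP//B3LYP-D3(BJ)/def2-SVP in the gas phase on the substituted carbon at substituted carbon path, -5.2 kcal/mol, and that on the substituted carbon at unsubstituted carbon path, -4.4 kcal/mol, are about the same. In numbers, the barrier in electronic energy above the separated molecules at ωB97M-V/def2-TZVP//B3LYP-D3(BJ)/def2-SVP in the gas phase of the substituted carbon at unsubstituted carbon path and that of the substituted carbon at substituted carbon path lie 0.8 kcal/mol apart, which counts as about the same. On the fork itself, the substituted carbon at substituted carbon path and the substituted carbon at unsubstituted carbon path lie too close to name a winner. At the product end of the reaction, the reaction energy in electronic energy between the separate, relaxed molecules of the two sides at ωB97M-V/def2-TZVP//B3LYP-D3(BJ)/def2-SVP in the gas phase on the substituted carbon at substituted carbon path, -94.1 kcal/mol, and that on the substituted carbon at unsubstituted carbon path, -94.5 kcal/mol, are about the same.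

What sets the two transition states apart? Start with the carbons of the nitrogen-bearing molecule, taking C5 at the ethyl end: the charge on C5 at the transition state of the substituted carbon at unsubstituted carbon path, -0.13 e, is more positive than that at the transition state of the substituted carbon at substituted carbon path, -0.17 e. At the methylene end, the charge on C8 at the transition state of the substituted carbon at unsubstituted carbon path, -0.35 e, is more negative than that at the transition state of the substituted carbon at substituted carbon path, -0.31 e.

Then the two carbons of the triple bond. The saddle point of the pairing of C5 and C1 has a charge of -0.07 e on C1 at the transition state of the substituted carbon at substituted carbon path and a charge of -0.24 e on C6. The crossed pairing has a charge of -0.26 e on C6 at the transition state of the substituted carbon at unsubstituted carbon path and a charge of -0.05 e on C1.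

Back to the barriers, read at the level of the geometries: the barrier in electronic energy above the separated molecules at B3LYP-D3(BJ)/def2-SVP in the gas phase on the substituted carbon at substituted carbon path, -8.2 kcal/mol, is lower than that on the substituted carbon at unsubstituted carbon path, -7.1 kcal/mol.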